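`C[N-:3][N+:1]#[C:4]c1ccccc1.CS[C:6]#[C:2]C`

The bonds to make are C4-C2 and N3-C6, and the reaction as drawn is `C[N-:3][N+:1]#[C:4]c1ccccc1.CS[C:6]#[C:2]C>>CS[c:6]1[n:3](C)[n:1][c:4](-c2ccccc2)[c:2]1C`. No bond is drawn as breaking outright: C4-N1 starts as a triple bond and ends as a ring bond, and C2-C6 starts as the triple bond of the alkyne and ends as a ring bond too. In the first partner, C4 carries the phenyl group, N3 carries a methyl group, and N1 is bonded to both, with the formal positive charge on N1 and the formal negative charge on N3. In the second partner, C6 carries the methylthio group and C2 carries a methyl group. The two new bonds link these chains at both ends, so a ring of five atoms closes: N3, N1, C4, C2 and C6. As drawn, from left to right, this step is a 1,3-dipolar cycloaddition of a nitrile imine to an alkyne.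

The saddle point and the minima on both sides were optimised at B3LYP-D3(BJ)/def2-SVP, in gas phase. Every other level here is a single point on those geometries. What does the dispersion term do to this barrier? What happens with another basis set, and what with another functional and another basis set at once? Energies are given in electronic energy at B3LYP-D3(BJ)/def2-SVP in the gas phase and a barrier is counted from the complex of the two partners, unless something else is named.

Start with the dispersion term. At B3LYP-D3(BJ)/def2-SVP, in electronic energy, the D3(BJ) dispersion term lowers the barrier, counted from the complex of the two partners, by 3.1 kcal/mol. Next the basis set changes while the rest of the level stays. In electronic energy in the gas phase, the change from B3LYP-D3(BJ)/def2-SVP to B3LYP-D3(BJ)/6-31G(d)//B3LYP-D3(BJ)/def2-SVP lowers the barrier, counted from the complex of the two partners, by 1.4 kcal/mol. The last level changes both the functional and the basis set. In electronic energy in the gas phase, the change from B3LYP-D3(BJ)/def2-SVP to PBE0-D3(BJ)/def2-TZVP//B3LYP-D3(BJ)/def2-SVP moves the barrier, counted from the complex of the two partners, by 0.0 kcal/mol: the two values count as about the same.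

How high is the barrier at each level, then? The barrier in electronic energy above the complex of the two partners in the gas phase, always with the saddle point and the minima on both sides as optimised at B3LYP-D3(BJ)/def2-SVP, comes to 9.1 kcal/mol at B3LYP-D3(BJ)/def2-SVP, 12.2 kcal/mol at B3LYP/def2-SVP, 7.7 kcal/mol at B3LYP-D3(BJ)/6-31G(d) and 9.1 kcal/mol at PBE0-D3(BJ)/def2-TZVP.

The same levels also give the energy of the whole step, with the ring closed at the product end. Taken in the same order, the step comes out with a -104.7 kcal/mol reaction energy at B3LYP-D3(BJ)/def2-SVP in the gas phase, in electronic energy, between the minima at the two ends of the path. With the dispersion term left out, the calculation has a -100.2 kcal/mol reaction energy at B3LYP/def2-SVP//B3LYP-D3(BJ)/def2-SVP in the gas phase, in electronic energy, between the minima at the two ends of the path. The change of basis set yields a -104.4 kcal/mol reaction energy at B3LYP-D3(BJ)/6-31G(d)//B3LYP-D3(BJ)/def2-SVP in the gas phase, in electronic energy, between the minima at the two ends of the path. The last level in the row gives a -109.0 kcal/mol reaction energy at PBE0-D3(BJ)/def2-TZVP//B3LYP-D3(BJ)/def2-SVP in the gas phase, in electronic energy, between the minima at the two ends of the path.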